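A: Start with `CO[C:3](=[CH2:7])[O:9][CH2:1]/[CH:6]=[CH:2]/C(F)F`. C3 carries a methoxy group, the methylene C7 and the oxygen O9. O9 is joined to the methylene C1, next come C6 and C2, and C2 bears the difluoromethyl group.
B: Which bonds must change to reach `CO[C:3]([CH2:7][C@H:2](C(F)F)[CH:6]=[CH2:1])=[O:9]`?
A: C7-C2 forms and O9-C1 breaks. C3-O9 rises to a double bond and so does C1-C6, while C7-C3 drops to a single bond and C6-C2 drops to a single bond. The reacting atoms form a ring of six atoms at the saddle point, in a chair shape.
B: What would one expect for the height?
A: The forecaster reasoned that the methoxy group on C3 should ease the climb by supporting the carbonyl group as it forms. It reasoned that the difluoromethyl group on C2 should make that carbon a poorer partner for C7, so that this would partly offset the help.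
B: And the reaction energy?
A: The forecaster argued that trading a carbon-carbon double bond and a carbon-oxygen single bond for an ester carbonyl group should release energy. It thought that the change from an internal alkene to a terminal one would take a little back.
B: Fix the convention.
A: From here on, what follows is electronic energy at ωB97M-V/def2-TZVP on geometries from B3LYP-D3(BJ)/def2-SVP in the gas phase wherever nothing else is named, with each barrier counted from the reactant at its lowest located minimum.
B: How high is the saddle point, then?
A: The calculation finds a barrier in electronic energy above the reactant at its lowest located minimum at ωB97M-V/def2-TZVP//B3LYP-D3(BJ)/def2-SVP in the gas phase that comes to 24.9 kcal/mol. The blind forecast of 24.0 kcal/mol for the barrier in electronic energy above the reactant at its lowest located minimum at ωB97M-V/def2-TZVP//B3LYP-D3(BJ)/def2-SVP in the gas phase was 0.9 kcal/mol too low, which counts as a hit.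
B: Across the step as a whole?
A: Concerning the two sides, the blind forecast of -20.0 kcal/mol for the reaction energy in electronic energy between the separate, relaxed molecules of the two sides at ωB97M-V/def2-TZVP//B3LYP-D3(BJ)/def2-SVP in the gas phase was 16.9 kcal/mol too high.
B: Same geometries, other levels?
A: Side by side, on the geometries optimised at B3LYP-D3(BJ)/def2-SVP, the saddle point's and those of the minima on both sides, the barrier in electronic energy above the reactant at its lowest located minimum in the gas phase comes to 19.8 kcal/mol at B3LYP-D3(BJ)/def2-SVP, 24.7 kcal/mol at M06-2X/6-311+G(d,p), 24.6 kcal/mol at ωB97X-D/6-311+G(d,p), 25.8 kcal/mol at ωB97X-D/def2-SVP and 24.9 kcal/mol at ωB97M-V/def2-TZVP. Taking the shifts one at a time, set against B3LYP-D3(BJ)/def2-SVP, M06-2X/6-311+G(d,p)//B3LYP-D3(BJ)/def2-SVP raises the barrier, counted from the reactant at its lowest located minimum, by 4.9 kcal/mol, both in electronic energy in the gas phase. Next, set against B3LYP-D3(BJ)/def2-SVP, ωB97X-D/6-311+G(d,p)//B3LYP-D3(BJ)/def2-SVP raises the barrier, counted from the reactant at its lowest located minimum, by 4.8 kcal/mol, both in electronic energy in the gas phase. Then, set against B3LYP-D3(BJ)/def2-SVP, ωB97X-D/def2-SVP//B3LYP-D3(BJ)/def2-SVP raises the barrier, counted from the reactant at its lowest located minimum, by 6.0 kcal/mol, both in electronic energy in the gas phase.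
B: What does a continuum do?
A: For acetonitrile, going from the gas phase to a conductor-like polarizable continuum model of acetonitrile at B3LYP-D3(BJ)/def2-SVP, in electronic energy, moves the barrier, counted from the reactant at its lowest located minimum, by 0.4 kcal/mol, which counts as about the same, and going from the gas phase to the SMD (solvation model based on density) continuum model of acetonitrile at B3LYP-D3(BJ)/def2-SVP, in electronic energy, moves the barrier, counted from the reactant at its lowest located minimum, by 0.1 kcal/mol, which counts as about the same. For toluene, going from the gas phase to a conductor-like polarizable continuum model of toluene at B3LYP-D3(BJ)/def2-SVP, in electronic energy, moves the barrier, counted from the reactant at its lowest located minimum, by 0.2 kcal/mol, which counts as about the same, and going from the gas phase to the SMD (solvation model based on density) continuum model of toluene at B3LYP-D3(BJ)/def2-SVP, in electronic energy, moves the barrier, counted from the reactant at its lowest located minimum, by 0.0 kcal/mol, which counts as about the same.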